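In `CO[c:9]1nc[cH:7][n:8][n:3]1` the methoxy group sits on C9, while C7 carries a hydrogen. N3 stands next to C9, N8 stands next to C7, and N3 and N8 are bonded to each other. The ring of `COc1nccnn1` has six atoms, three of them nitrogen. In `Fc1ccc(C[C:6]#[CH:2])cc1` the triple bond joins C6 and C2. C6 carries a methylene group linked to a fluorophenyl ring, and C2 carries a hydrogen. The reaction as drawn is `CO[c:9]1nc[cH:7][n:8][n:3]1.Fc1ccc(C[C:6]#[CH:2])cc1>>CO[c:9]1nc[cH:7][cH:2][c:6]1Cc1ccc(F)cc1.[N:8]#[N:3]`. Two bonds form, C9-C6 and C7-C2, and two break, C9-N3 and N8-C7. N3 and N8 leave as `N#N`, and the remaining atoms make up the new ring of `COc1ncccc1Cc1ccc(F)cc1`.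

The step drawn here, read from left to right, is a Diels-Alder reaction of a triazine or pyridazine with an alkyne in which dinitrogen leaves in the same kinetic step. From the saddle point the path followed at this level leads down to the aromatic ring and dinitrogen and passes the bicyclic adduct's geometry without stopping at a minimum.

Before planning anything around this step, I want to know what is being quoted as its barrier. How high is the climb in bare electronic energy? What does that figure become with each other kind of energy? And how far does it move when the method changes on the same structures?

For the figures, unless something else is named, an energy here is an electronic energy at ωB97M-V/def2-TZVP on geometries from B3LYP-D3(BJ)/def2-SVP in the gas phase and a barrier is counted from the separated molecules. The calculation puts the saddle point of this step at a 24.2 kcal/mol barrier in electronic energy above the separated molecules at ωB97M-V/def2-TZVP//B3LYP-D3(BJ)/def2-SVP in the gas phase. Zero-point energy comes in next, and the step stands at a 25.1 kcal/mol barrier in electronic energy with zero-point energy above the separated molecules at ωB97M-V/def2-TZVP//B3LYP-D3(BJ)/def2-SVP in the gas phase. Enthalpy gives a 24.4 kcal/mol barrier in enthalpy above the separated molecules at ωB97M-V/def2-TZVP//B3LYP-D3(BJ)/def2-SVP in the gas phase. Free energy brings a 39.6 kcal/mol barrier in free energy (harmonic, 1 atm) above the separated molecules at ωB97M-V/def2-TZVP//B3LYP-D3(BJ)/def2-SVP in the gas phase.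

The treatment of low modes after Grimme places the entropy of each vibration between that of a harmonic oscillator and that of a free rotor, the softer the vibration the closer to the rotor, and it keeps zero-point energy and enthalpy harmonic. With that treatment the step stands at a 40.1 kcal/mol barrier in free energy (low modes after Grimme, 1 atm) above the separated molecules at ωB97M-V/def2-TZVP//B3LYP-D3(BJ)/def2-SVP in the gas phase.

Now the standard state changes. The harmonic treatment then gives a 37.7 kcal/mol barrier in free energy (harmonic, 1 M) above the separated molecules at ωB97M-V/def2-TZVP//B3LYP-D3(BJ)/def2-SVP in the gas phase. The treatment after Grimme gives a 38.2 kcal/mol barrier in free energy (low modes after Grimme, 1 M) above the separated molecules at ωB97M-V/def2-TZVP//B3LYP-D3(BJ)/def2-SVP in the gas phase.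

The structures can also stay put while the method is swapped. Level after level on the same structures (the saddle point and the minima on both sides, from B3LYP-D3(BJ)/def2-SVP), the barrier in electronic energy above the separated molecules in the gas phase reads 19.6 kcal/mol at B3LYP-D3(BJ)/def2-SVP, 18.3 kcal/mol at B3LYP-D3(BJ)/6-31G(d), 23.8 kcal/mol at B3LYP-D3(BJ)/def2-TZVP, 24.7 kcal/mol at M06-2X/def2-TZVP and 24.2 kcal/mol at ωB97M-V/def2-TZVP. Taking the level of the geometries as the reference, going from B3LYP-D3(BJ)/def2-SVP to B3LYP-D3(BJ)/6-31G(d)//B3LYP-D3(BJ)/def2-SVP, in electronic energy in the gas phase, lowers the barrier, counted from the separated molecules, by 1.3 kcal/mol. Next, going from B3LYP-D3(BJ)/def2-SVP to B3LYP-D3(BJ)/def2-TZVP//B3LYP-D3(BJ)/def2-SVP, in electronic energy in the gas phase, raises the barrier, counted from the separated molecules, by 4.2 kcal/mol. Finally, going from B3LYP-D3(BJ)/def2-SVP to M06-2X/def2-TZVP//B3LYP-D3(BJ)/def2-SVP, in electronic energy in the gas phase, raises the barrier, counted from the separated molecules, by 5.1 kcal/mol.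

That leaves the question of where the step leads. The path shows a -93.5 kcal/mol reaction energy in electronic energy between the minima at the two ends of the path at B3LYP-D3(BJ)/def2-SVP in the gas phase. The calculation gives a -95.8 kcal/mol reaction energy in electronic energy between the minima at the two ends of the path at ωB97M-V/def2-TZVP//B3LYP-D3(BJ)/def2-SVP in the gas phase.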